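`O=[N+]([O-])[C:3]1=[CH:4]CCC1.C[C:8](=[O:1])[O:6][OH:5]`

Three bonds have to be made, C3-O5, C4-O5 and H5-O1, and two have to be broken, O5-H5 and O5-O6, in the step `O=[N+]([O-])[C:3]1=[CH:4]CCC1.C[C:8](=[O:1])[O:6][OH:5]>>O=[N+]([O-])[C@:3]12CCC[C@H:4]1[O:5]2.C[C:8]([OH:1])=[O:6]`. The step drawn here, read from left to right, is an epoxidation of an alkene by a peracid (the Prilezhaev reaction). The alkene lies in a five-membered ring that also carries the nitro group. By the labels, C3 is the carbon with the nitro group and C4 is the carbon with a hydrogen. In the peracid, O5 carries H5 and is joined to O6, and O6 is joined to C8, the carbon that also holds the carbonyl oxygen O1. As drawn, O5 goes over to C3 and C4, and H5 leaves O5 and ends on O1. On the acid side, O6-C8 rises to a double bond and C8-O1 drops to a single bond, and in the ring C3-C4 drops to a single bond.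

The drawing leaves open where the highest point of the path lies, how far each bond has come there, and how the five changes are spaced. Unless something else is named, barriers are counted from the complex of the two partners and given in electronic energy, in the gas phase, at B3LYP-D3(BJ)/def2-SVP. By bond order is meant the Wiberg bond order in the IAO basis.

Where does the transition state lie? The transition state comes at 43% of the stretch of the path in which the bonds change. The atoms to look at there are O5 and H5. 43% into the stretch of the path in which the bonds change, the electronic energy at B3LYP-D3(BJ)/def2-SVP in the gas phase stands at 24.7 kcal/mol above the complex of the two partners; C3-O5 is 2.14 Å long (bond order 0.27), C4-O5 is 1.92 Å long (0.39), H5-O1 is 1.58 Å long (0.17), O5-H5 is 1.02 Å long (0.69), O5-O6 is 1.85 Å long (0.50). How high is the climb to that point? The calculation arrives at a barrier that comes to 24.7 kcal/mol in electronic energy above the complex of the two partners at B3LYP-D3(BJ)/def2-SVP in the gas phase. Beside it stands a barrier that comes to 32.7 kcal/mol in electronic energy above the complex of the two partners at ωB97M-V/def2-TZVP//B3LYP-D3(BJ)/def2-SVP in the gas phase.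

How far have the forming and breaking bonds come at the transition state? At the transition state the several forming and breaking bonds stand, on average, at 31% of their change in bond order; under 40% counts as early and over 60% as late, so it is early; the per cent of the stretch measures something else, the place on the way. Among the bonds at O5, which have moved further by then? O5-O6 is further along than O5-H5 at the transition state, and at the transition state, O5-H5 is less advanced than C4-O5.

Do the bonds change together or one after the other? Along the path O5-O6 changes before O5-H5, and along the path H5-O1 lags behind C4-O5. Where along the stretch does each heavy-atom bond at O5 pass the midpoint of its change? O5-O6 has made half of its change by 44% of the stretch of the path in which the bonds change, C4-O5 has made half of its change by 47% of that stretch, and C3-O5 has made half of its change by 66% of that stretch. For the hydrogen, along the path H5-O1 and O5-H5 change together. Along the path the bonds change in one stage.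

The next atoms to look at are H5 and O1. 96% into the stretch of the path in which the bonds change, the electronic energy at B3LYP-D3(BJ)/def2-SVP in the gas phase stands at 20.8 kcal/mol below the complex of the two partners; C3-O5 is 1.67 Å long (bond order 0.78), C4-O5 is 1.46 Å long (0.90), H5-O1 is 1.00 Å long (0.71), O5-H5 is 1.60 Å long (0.15), O5-O6 is 2.30 Å long (0.03). At 96% of that stretch the path is not yet at its end: the energy there lies 29.8 kcal/mol above the minimum at the product end of the path. The calculation closes with a reaction energy of -50.6 kcal/mol in electronic energy between the minima at the two ends of the path at B3LYP-D3(BJ)/def2-SVP in the gas phase.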